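The forecaster saw only the drawn structures, the bonds that change, the level and the medium; no energy, length or bond order of the calculation was at hand. The reaction is `[BH3-:5][NH3+:8].CC(C)[C:7](C)=[O:9]>>[BH2:5][NH2:8].CC(C)[C@@H:7](C)[OH:9]`, and partner A is `[BH3-:5][NH3+:8]`, which bears H5, H8, B5 and N8, and partner B is `C[C:7](=[O:9])C(C)C`, which bears C7 and O9. As drawn, boron carries a formal negative charge and nitrogen a formal positive one. H5 leaves B5 as B5-H5 breaks and H5-C7 forms. H8 leaves N8 as H8-N8 breaks and H8-O9 forms. C7 bears a methyl group and an isopropyl group, and the products are an alcohol and a neutral fragment of boron and nitrogen.

The forecaster reasoned that the negatively polarised hydrogen on boron would attack the carbonyl carbon while the positively polarised hydrogen on nitrogen would be captured by the oxygen. The two alkyl groups were expected to release electrons toward the carbonyl carbon, and the forecaster argued that this should make the barrier greater than for an aldehyde. The isopropyl branch was expected to get in the way of the forming bond to carbon. For the geometry, the forecaster thought that the hydrogen from boron would move ahead, since it pictured the bond from boron to hydrogen as weak and long. That hydrogen should then stand roughly midway between boron and carbon. The hydrogen from nitrogen was expected to trail, since the forecaster assumed that oxygen would become basic enough only once carbon had begun to accept its hydrogen. It should thus stay closer to nitrogen than to oxygen. From one transfer near its midpoint and the other somewhat behind it, the forecaster concluded that the transition state would be central.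

The geometry of the saddle point comes before any energy. The optimised structure has a single imaginary frequency of 937i cm-1, and the path has a single stage. On the oxygen side, the calculation finds H8-O9 at 1.31 Å at the transition state, against H8-O9 at 0.97 Å at the product end of the path. The blind forecast of 1.40 Å for H8-O9 at the transition state was 0.09 Å too long, which counts as a hit. On the carbon side, the saddle point shows H5-C7 at 1.41 Å, against H5-C7 at 1.11 Å at the product end of the path. For this second length, the blind forecast of 1.50 Å for H5-C7 at the transition state was 0.09 Å too long, which counts as a hit. The two breaking bonds are found as H8-N8 at 1.18 Å and B5-H5 at 1.36 Å.

How far has each bond come? Here by bond order is meant the Wiberg bond order in the IAO basis, by charge the IAO charge, at B3LYP-D3(BJ)/def2-SVP. For the hydrogen that goes from nitrogen to oxygen, at the transition state, H8-O9 and H8-N8 are about equally far along; for the one that goes from boron to carbon, at the transition state, B5-H5 and H5-C7 are about equally far along. Over the whole set, on average the four forming and breaking bonds stand at 39% of their change in bond order at the transition state. As to the place of the saddle point on the path, the blind forecast that the transition state would be central does not hold: the saddle point is early.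

The energies remain, and unless something else is named, an energy here is an electronic energy at ωB97M-V/def2-TZVP on geometries from B3LYP-D3(BJ)/def2-SVP in the gas phase, and a barrier is counted from the complex of the two partners. The step as a whole has a -11.9 kcal/mol reaction energy in electronic energy between the minima at the two ends of the path at ωB97M-V/def2-TZVP//B3LYP-D3(BJ)/def2-SVP in the gas phase. The climb out of the complex comes out as a barrier of 16.7 kcal/mol in electronic energy above the complex of the two partners at ωB97M-V/def2-TZVP//B3LYP-D3(BJ)/def2-SVP in the gas phase. The blind forecast of 24.0 kcal/mol for the barrier in electronic energy above the complex of the two partners at ωB97M-V/def2-TZVP//B3LYP-D3(BJ)/def2-SVP in the gas phase was 7.3 kcal/mol too high.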